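`C[N:6]=[N+:8]=[N-:2].NC(=O)[CH:4]=[CH2:3]>>C[N:6]1[N:8]=[N:2][C@H:4](C(N)=O)[CH2:3]1`

`Fc1ccc([N:6]=[N+:8]=[N-:2])cc1.NC(=O)[CH:4]=[CH2:3]>>NC(=O)[C@H:4]1[N:2]=[N:8][N:6](c2ccc(F)cc2)[CH2:3]1`

The two reactions drawn here belong to one class: read from left to right, each is a 1,3-dipolar cycloaddition of an azide to an alkene.

The methyl member and the 4-fluorophenyl member have the same alkene, and in both it reacts at the same two carbons. That alkene is a three-carbon chain with an amide group: C3 is the methylene end, C4 is the carbon with one hydrogen, and the carbonyl carbon of the amide group is attached to C4. The other molecule in each reaction is an organic azide, a straight chain of three nitrogens, N6, N8 and N2, drawn with a positive charge on N8 and a negative charge on N2. N6 is the nitrogen that carries the group, and N2 is the free end. Two bonds form, the same two in both reactions: N6-C3 and N2-C4. No atom leaves either molecule. N6-N8 drops to a single bond, and C3-C4 drops to a single bond. The one change is the group on N6. In the methyl member it is a methyl group; in the 4-fluorophenyl member it is a benzene ring joined to N6 through one ring carbon, with fluorine on the ring carbon opposite. In both, the group stands directly on N6, an atom that forms a new bond. Each product is a neutral five-membered ring of N6, N8, N2, C4 and C3, with a double bond between N8 and N2. The amide group stays on C4, and the group from the azide stays on N6.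

All barriers here are electronic energies from one level, B3LYP-D3(BJ)/def2-SVP; each structure is the one optimised in the gas phase, and the solvent model is laid on it by a single point; the zero of both barriers is the separated molecules; a gap is called only where it is larger than 1.0 kcal/mol.

For the methyl member the barrier in the gas phase is 9.0 kcal/mol, for the 4-fluorophenyl member it is 10.1 kcal/mol; the gap is 1.1 kcal/mol, and the lower barrier is the methyl member's.

In a conductor-like polarizable continuum model of acetonitrile the calculation gives 11.6 kcal/mol for the methyl member and 12.0 kcal/mol for the 4-fluorophenyl member; at 0.4 kcal/mol apart the two are too close to call.

Set against the gas phase, the conductor-like model of acetonitrile moves the methyl member's barrier by +2.6 kcal/mol and the 4-fluorophenyl member's by +1.9 kcal/mol: the gap (the 4-fluorophenyl member's barrier less the methyl member's) goes from +1.1 kcal/mol to +0.4 kcal/mol and so moves by 0.7 kcal/mol.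

Taking the counted pairs of the class together, 490 pairs of 505 reactions, the median size of a barrier's move is 1.4 kcal/mol, that of a gap's move 0.5 kcal/mol; 1.1 kcal/mol or less holds for eight of ten gaps; counted over the 278 pairs whose gap is called in the gas phase: the same order in the conductor-like model of acetonitrile in 228, the other order in none, too close to call in 50; this pair is one of those counted.

With a further pair of the class in view, the estimate of the gap in the conductor-like model of acetonitrile is the gap in the gas phase, to within 1.1 kcal/mol in eight cases of ten; a barrier by itself moves by 1.4 kcal/mol in the median, at least twice as far as a gap (0.5 kcal/mol); these numbers leave aside how near the continuum model comes to the truth.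

Here the gap moves by 0.7 kcal/mol and so lies within the 1.1 kcal/mol that eight of ten keep; and the order that is called in the gas phase cannot be called in the conductor-like model of acetonitrile.

How often such an estimate holds was counted on some computed cases of the class; for further cases it may hold less often.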